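`CN(C[CH2:2][NH2:5])[C:9](O)=[O:7]>>[H]/[N:5]=[CH:2]/CN(C)[CH:9](O)[OH:7]`

On the way to the transition state, is it the carbon of the carbamic acid group whose charge turns more negative than that of any other reacting atom?

As drawn, the reactant `CN(C[CH2:2][NH2:5])[C:9](O)=[O:7]` joins a primary amine through a two-carbon chain to a nitrogen that bears a methyl group and a carbamic acid group. The product `[H]/[N:5]=[CH:2]/CN(C)[CH:9](O)[OH:7]` has an imine at the chain end and a carbon with two hydroxyl groups. The bonds C9-H2 and O7-H5 form; the bonds C2-H2 and N5-H5 break. The reacting atoms form a ring of six atoms at the transition state.

Reactant end of the path, transition state, product end: in that order, the named atoms' IAO charges, at B3LYP-D3(BJ)/def2-SVP, in e: H2 0.08, 0.01, 0.07; C2 -0.12, 0.04, 0.05; N5 -0.56, -0.41, -0.41; H5 0.25, 0.29, 0.33; O7 -0.50, -0.53, -0.55; C9 0.57, 0.44, 0.38.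

C9 is the carbonyl carbon of the carbamic acid group, bonded to the methylated nitrogen, to the hydroxyl oxygen and to O7; among the named atoms C9 has become more negative by 0.13 e on the way to the transition state, more than any other. C2 is the methylene carbon next to the amine nitrogen N5, and the two become the imine of the product; among the named atoms C2 and N5 have become more positive on the way to the transition state, by 0.16 e and 0.15 e, more than any other.

Bond by bond, the Wiberg order (IAO basis, at B3LYP-D3(BJ)/def2-SVP) at the reactant end of the path, the transition state, the product end: C9-H2 0.00, 0.63, 0.91; O7-H5 0.03, 0.26, 0.76; C2-H2 0.94, 0.25, 0.00; N5-H5 0.89, 0.62, 0.11; C2-N5 1.04, 1.50, 1.96; C9-O7 1.66, 1.31, 1.00.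

H2 starts on the methylene carbon C2 and is drawn on C9 in the product, while H5 starts on the amine nitrogen and is drawn on the former carbonyl oxygen O7; among the bonds that form or break the one furthest along at the transition state is C2-H2, which breaks, at 73% of its change in bond order; the one least far along is O7-H5, which forms, at 32%. O7-H5 makes up 36% of the stretching of the four forming and breaking bonds in the transition state's imaginary mode (956i cm-1): the largest share. The Wiberg orders of an atom's own changing bonds, summed at the reactant end of the path, then at the transition state, then at the product end: C9 (C9-H2 and C9-O7): 1.66, 1.94, 1.91, with a value at the transition state that is neither its lowest nor its highest by as much as 0.10; C2 (C2-H2 and C2-N5): 1.98, 1.75, 1.96, with its lowest value at the transition state; N5 (N5-H5 and C2-N5): 1.93, 2.12, 2.07, with a value at the transition state that is neither its lowest nor its highest by as much as 0.10.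

For this double hydrogen transfer from the amine end to the carbamic acid group, the calculation gives a barrier of 69.4 kcal/mol in electronic energy above the minimum at the reactant end of the path at ωB97M-V/def2-TZVP//B3LYP-D3(BJ)/def2-SVP in the gas phase.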